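`CC(C)[S@:9]([CH2:5][CH:4]=[CH2:7])=[N:8]C(=O)c1ccco1`

Which groups sit on the reacting atoms? S9 carries an isopropyl group and is drawn with a double bond to N8. N8 carries a furoyl group. S9 also holds an allyl chain: the methylene C5 is bound to S9, and C4 and C7 share the double bond at the far end of that chain. The step as drawn is `CC(C)[S@:9]([CH2:5][CH:4]=[CH2:7])=[N:8]C(=O)c1ccco1>>CC(C)[S:9][N:8](C(=O)c1ccco1)[CH2:7][CH:4]=[CH2:5]`.

Which bonds change? Across the arrow, C7-N8 forms and C5-S9 breaks. C4-C5 rises to a double bond, and C7-C4 drops to a single bond. The sulfur-nitrogen bond is drawn double on the left and single on the right.

The step drawn here, read from left to right, is a [2,3] rearrangement of an allyl sulfilimine to an N-allyl sulfenamide.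

What could be guessed from the drawing alone? The forecaster reasoned that the furoyl group on N8 would temper the reactivity of the nitrogen only slightly. It thought the unsubstituted allyl chain should put no penalty on the forming bond. The forecaster expected an easy shift. The forecaster pictured the reactant as a polarized sulfur-nitrogen ylide with a weak bond from sulfur to the allylic carbon. It reasoned that the product trades these for a normal sulfur-nitrogen single bond, a strong carbon-nitrogen bond and a delocalized tertiary amide. It concluded that the step should be exothermic.

How high is the climb? Energies are given in electronic energy at ωB97M-V/def2-TZVP//B3LYP-D3(BJ)/def2-SVP in the gas phase and a barrier is counted from the reactant at its lowest located minimum, unless something else is named. Between reactant and product the calculation places a 23.5 kcal/mol barrier at ωB97M-V/def2-TZVP//B3LYP-D3(BJ)/def2-SVP in the gas phase, in electronic energy, above the reactant at its lowest located minimum. On the height of the climb, the blind forecast of 21.0 kcal/mol for the barrier in electronic energy above the reactant at its lowest located minimum at ωB97M-V/def2-TZVP//B3LYP-D3(BJ)/def2-SVP in the gas phase lies 2.5 kcal/mol under the calculated value.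

Does that height depend on the level of theory? Keeping the structures of the saddle point and of the minima on both sides as B3LYP-D3(BJ)/def2-SVP gave them, the barrier in electronic energy above the reactant at its lowest located minimum in the gas phase is 12.8 kcal/mol at B3LYP-D3(BJ)/def2-SVP, 15.1 kcal/mol at B3LYP/6-31G(d), 13.2 kcal/mol at B3LYP-D3(BJ)/6-31G(d), 22.4 kcal/mol at M06-2X/def2-TZVP and 23.5 kcal/mol at ωB97M-V/def2-TZVP. Each of the other levels can also be set against the one that made the geometries. Set against B3LYP-D3(BJ)/def2-SVP, B3LYP/6-31G(d)//B3LYP-D3(BJ)/def2-SVP raises the barrier, counted from the reactant at its lowest located minimum, by 2.3 kcal/mol; both barriers are in electronic energy in the gas phase. The next comparison stays with the same basis set: set against B3LYP-D3(BJ)/def2-SVP, B3LYP-D3(BJ)/6-31G(d)//B3LYP-D3(BJ)/def2-SVP moves the barrier, counted from the reactant at its lowest located minimum, by 0.4 kcal/mol: the two values count as about the same; both barriers are in electronic energy in the gas phase. The third comparison brings a different functional and basis set: set against B3LYP-D3(BJ)/def2-SVP, M06-2X/def2-TZVP//B3LYP-D3(BJ)/def2-SVP raises the barrier, counted from the reactant at its lowest located minimum, by 9.6 kcal/mol; both barriers are in electronic energy in the gas phase.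

What does a surrounding medium do to the barrier? Two continuum models of one solvent come first. At B3LYP-D3(BJ)/def2-SVP, in electronic energy, a conductor-like polarizable continuum model of acetonitrile in place of the gas phase raises the barrier, counted from the reactant at its lowest located minimum, by 2.1 kcal/mol, and at B3LYP-D3(BJ)/def2-SVP, in electronic energy, the SMD (solvation model based on density) continuum model of acetonitrile in place of the gas phase raises the barrier, counted from the reactant at its lowest located minimum, by 1.6 kcal/mol. A second solvent, treated in the same two ways, comes next. At B3LYP-D3(BJ)/def2-SVP, in electronic energy, a conductor-like polarizable continuum model of toluene in place of the gas phase raises the barrier, counted from the reactant at its lowest located minimum, by 1.2 kcal/mol, and at B3LYP-D3(BJ)/def2-SVP, in electronic energy, the SMD (solvation model based on density) continuum model of toluene in place of the gas phase moves the barrier, counted from the reactant at its lowest located minimum, by 0.5 kcal/mol: the two values count as about the same.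

Where does the step lead? The path ends at a reaction energy of -16.2 kcal/mol at ωB97M-V/def2-TZVP//B3LYP-D3(BJ)/def2-SVP in the gas phase, in electronic energy, between the minima at the two ends of the path. The geometry's own level gives a reaction energy of -24.4 kcal/mol at B3LYP-D3(BJ)/def2-SVP in the gas phase, in electronic energy, between the minima at the two ends of the path. The calculation finds a reaction energy of -15.0 kcal/mol at ωB97M-V/def2-TZVP//B3LYP-D3(BJ)/def2-SVP in the gas phase, in electronic energy, between the reactant and the product, each at its lowest located minimum. The blind forecast of -20.0 kcal/mol for the reaction energy in electronic energy between the reactant and the product, each at its lowest located minimum at ωB97M-V/def2-TZVP//B3LYP-D3(BJ)/def2-SVP in the gas phase lies 5.0 kcal/mol under the calculated value.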